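`COC(=O)C[C:4](=[O:6])[CH:7]=[C:9]=[O:2].[CH2:8]=[O:5]>>COC(=O)C[C:4]1=[CH:7][C:9](=[O:2])[O:5][CH2:8][O:6]1`

`Br[C:4]([CH:7]=[C:9]=[O:2])=[O:6].[CH2:8]=[O:5]>>Br[C:4]1=[CH:7][C:9](=[O:2])[O:5][CH2:8][O:6]1`

The pair shown is made of two reactions of a single class: each time, from left to right as drawn, a [4+2] cycloaddition of an alpha-oxoketene with a carbonyl compound to a 1,3-dioxin-4-one.

The single change between the two reactions is the group on C4: a (methoxycarbonyl)methyl group in the (methoxycarbonyl)methyl member, a bromine atom in the bromo member. The left-hand side of each member holds two molecules. One is an open chain in which C4 carries a double bond to O6 and a single bond to C7, C7 is doubly bonded to C9, and C9 is doubly bonded to O2. The other is formaldehyde, with a double bond between C8 and O5. The right-hand side holds one molecule, with a six-membered ring running through C4, C7, C9, O5, C8 and O6. Two bonds form, O6-C8 and C9-O5. No bond of the left-hand side is gone altogether. C4-C7 rises to a double bond, O6-C4 drops to a single bond, C7-C9 drops to a single bond, and C8-O5 drops to a single bond. The changed group is bonded to C4 on both sides, an atom whose bonds change. In the bromo member the bromine atom itself is bonded to C4. In the (methoxycarbonyl)methyl member a methylene carbon is bonded to C4, and the ester group stands on that methylene carbon.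

The four numbers rest on the structures optimised at B3LYP-D3(BJ)/def2-SVP; right-hand side less left-hand side, taken between the separate, relaxed molecules of the two sides: that is either member's reaction energy; reaction energies are ranked with their signs, the more negative being the lower, and not ranked at 1.0 kcal/mol or less apart; gas phase and electronic energy are common to the four reaction energies. At B3LYP-D3(BJ)/def2-SVP, -35.4 kcal/mol is computed as the reaction energy of the (methoxycarbonyl)methyl member, -23.9 kcal/mol as that of the bromo member: a difference of 11.5 kcal/mol, and the (methoxycarbonyl)methyl member lies lower. The (methoxycarbonyl)methyl member's reaction energy at B3LYP-D3(BJ)/def2-TZVP amounts to -29.3 kcal/mol, the bromo member's to -17.8 kcal/mol; the (methoxycarbonyl)methyl member's reaction energy is the lower of the two, by 11.5 kcal/mol. Subtracting the (methoxycarbonyl)methyl member's reaction energy from the bromo member's gives the energy of a formal exchange: the bromo member's reaction forwards, the (methoxycarbonyl)methyl member's backwards. The (methoxycarbonyl)methyl member's reaction energy shifts by +6.1 kcal/mol between B3LYP-D3(BJ)/def2-SVP and B3LYP-D3(BJ)/def2-TZVP; the bromo member's shifts by +6.1 kcal/mol: the difference stays at +11.5 kcal/mol, the same to the tenth. From 470 reactions of this class 828 pairs were formed and counted: the median sizes are 7.5 kcal/mol for the shift of a reaction energy and 0.5 kcal/mol for the change of a difference; in eight pairs out of ten the change stays at 1.0 kcal/mol or less; a lower member is named at B3LYP-D3(BJ)/def2-SVP in 555 pairs; at B3LYP-D3(BJ)/def2-TZVP that member stays lower in 506, gives way in none, and the call is too close in 49; this pair is one of the pairs counted for the class. On a further pair from this class, no correction is applied: the difference at B3LYP-D3(BJ)/def2-SVP is taken over at B3LYP-D3(BJ)/def2-TZVP, and eight times out of ten that misses by 1.0 kcal/mol or less; of the 555 ranked pairs the ranking survives in 506; one reaction energy alone shifts by 7.5 kcal/mol in the median, at least double the 0.5 kcal/mol of a difference; the accuracy of either level is not what these counts test. In this pair the difference is the same to the tenth at both settings, within the rule's 1.0 kcal/mol; the (methoxycarbonyl)methyl member stays the lower member, at B3LYP-D3(BJ)/def2-SVP and at B3LYP-D3(BJ)/def2-TZVP.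

How often such an estimate holds was counted on some computed cases of the class; for further cases it may hold less often.

On the same geometries the more reliable ωB97M-V/def2-TZVP gives reaction energies of -35.0 kcal/mol for the (methoxycarbonyl)methyl member and -24.6 kcal/mol for the bromo member.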